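`F[C:1]F.C[Si](C)(C)[CH:5]=[C:2](C)C>>C[Si](C)(C)[C@@H:5]1[C:1](F)(F)[C:2]1(C)C`

`F[C:1]F.C[C:2](C)=[CH:5]C=O>>C[C:2]1(C)[C:1](F)(F)[C@H:5]1C=O`

One class holds both reactions shown: taken from left to right as drawn, either one is an addition of a singlet carbene to an alkene (cyclopropanation).

One swap separates the two drawings: the group on C5 is trimethylsilyl in the trimethylsilyl member and formyl in the formyl member. Left-hand side, both members: two separate molecules. One is the carbene, with C1 carrying two fluorines and nothing else. The other is an alkene, C2 double-bonded to C5, with two methyl groups on C2 and, on C5, one hydrogen plus the swapped group. Right-hand side, both members: one molecule, built around a three-membered ring of C1, C2 and C5. New on this side are C1-C2 and C1-C5, so two bonds form. C2-C5 drops to a single bond and is the third side of the ring. Where the swapped group stands: directly on an atom whose bonds change. On the left, C5 is an alkene carbon holding the group; on the right, C5 is a ring carbon bonded to C1 and C2, holding the group outside the ring. The atom attached to C5 is silicon in the trimethylsilyl member, with three methyl groups on it. In the formyl member it is the formyl carbon, and the oxygen is bonded to that carbon.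

Lower means more negative or less positive, and a lower member is named only where the two differ by more than 1.0 kcal/mol; reactants and products keep the structures optimised at B3LYP-D3(BJ)/def2-SVP, where their harmonic frequencies are computed as well; the four reaction energies are computed at B3LYP-D3(BJ)/def2-SVP for the gas phase; one definition serves both members: right-hand side less left-hand side, taken between the separate, relaxed molecules of the two sides; in the free energies the temperature is 298.15 K and each molecule is an ideal gas at 1 atm; a product that is one molecule has less free motion than the two reactants had, and only the free energy counts that loss of entropy.

In electronic energy the reaction energy of the trimethylsilyl member is -58.0 kcal/mol and that of the formyl member -51.3 kcal/mol; the trimethylsilyl member's reaction energy is the lower of the two, by 6.7 kcal/mol.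

In free energy the trimethylsilyl member shows a reaction energy of -41.3 kcal/mol, the formyl member one of -34.5 kcal/mol; the trimethylsilyl member's reaction energy is the lower of the two, by 6.8 kcal/mol.

On paper, the formyl member's reaction forwards and the trimethylsilyl member's backwards add up to an exchange, whose energy is the formyl member's reaction energy less the trimethylsilyl member's.

As the kind of energy changes, the trimethylsilyl member's reaction energy shifts by +16.7 kcal/mol, the formyl member's by +16.8 kcal/mol: the difference goes from +6.7 kcal/mol to +6.8 kcal/mol, a change of 0.1 kcal/mol.

Within the class (108 counted pairs from 79 reactions), this change of the kind of energy shifts a reaction energy by 16.6 kcal/mol and the difference within a pair by 0.3 kcal/mol, median sizes; in eight pairs out of ten the difference changes by at most 0.6 kcal/mol; 67 pairs can be ranked in electronic energy, and in free energy the ranking is unchanged in 61, reversed in none and lost, as too close, in 6; the pairs counted for the class include this pair.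

In the case of one more pair from this class, the difference in electronic energy serves as the estimate in free energy, to within 0.6 kcal/mol eight times out of ten; of the 67 ranked pairs the ranking survives in 61; a difference changes by 0.3 kcal/mol in the median, a reaction energy on its own shifts by 16.6 kcal/mol: at least twice as much; what is measured is the change of the kind of energy, not the error of the harmonic treatment.

This pair: a change of 0.1 kcal/mol in the difference, within the 0.6 kcal/mol that covers eight pairs in ten; and the trimethylsilyl member keeps the lower reaction energy from electronic energy to free energy.

How often such an estimate holds was counted on some computed cases of the class; for further cases it may hold less often.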